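A forecaster was given the drawn structures, the list of bonds that change, and the level and medium of the calculation; no energy, length or bond order from it was in view. The reactant is `C=CC(N)/C(C)=C\N`, with labels `C=[CH:3][CH:2](/[C:7](C)=[CH:10]\[NH2:5])[NH2:6]`. C2 carries the amino nitrogen N6, the vinyl carbon C3 and the substituted carbon C7. C7 is doubly bonded to C10, and C10 bears N5 with the hydrogen H5. The products are `[H]/[N:5]=[CH:10]/[C:7](C)=[CH:2]\[NH2:6]` and `C=[CH2:3]`. As drawn, the bond N5-H5 breaks, the bond C3-H5 forms, and the bond C2-C3 breaks. C10-N5 rises to a double bond, C10-C7 drops to a single bond, and C7-C2 rises to a double bond. Six of the named atoms, H5, N5, C10, C7, C2 and C3, close the ring through which these changes run; N6 lies outside it.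

From these structures the forecaster reasoned that the hydrogen would cross the ring while the vinyl group departs, all in a single pericyclic fragmentation. It reasoned that a hydrogen on nitrogen should be given up more easily than one on carbon. The forecaster thought that the lone pair of N5 would move into the bond to C10 as the hydrogen leaves. The amino group on C2 was expected to help as well, by donating toward the carbon that gives up the vinyl group. The forecaster concluded that the barrier should lie somewhat below what it took as usual for fragmentations of this kind. For the geometry, the forecaster assumed that the hydrogen transfer would keep pace with the carbon-carbon cleavage. It expected the hydrogen to sit somewhat closer to the nitrogen than to the carbon, since the bond to nitrogen would start out short. The saddle point was therefore expected near the middle of the path.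

The geometry of the optimised saddle point comes before the energy. The forming bond appears as C3-H5 at 1.35 Å at the transition state; the forecast of 1.45 Å for C3-H5 came out 0.10 Å too long, which counts as a hit. The bond from which the hydrogen departs starts as N5-H5 at 1.02 Å at the reactant end of the path, and at the saddle point the calculation has N5-H5 at 1.33 Å at the transition state. On this distance, the forecast of 1.30 Å for N5-H5 came out 0.03 Å too short, which counts as a hit. The carbon-carbon bond of the ring is found as C2-C3 at 1.52 Å at the reactant end of the path and as C2-C3 at 2.09 Å at the transition state. The structure has a single imaginary frequency of 1472i cm-1, and within that mode C3-H5 makes up 50% of the stretching of the three forming and breaking bonds in the imaginary mode, while C2-C3 makes up 1% of the stretching of the three forming and breaking bonds in the imaginary mode.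

How far each bond has come is a matter of bond orders: by bond order is meant the Wiberg bond order in the IAO basis, by charge the IAO charge, at B3LYP-D3(BJ)/def2-SVP. By that count C3-H5 stands at 49% of its change in bond order at the transition state, N5-H5 stands at 51% of its change in bond order and C2-C3 stands at 57% of its change in bond order. On average the three forming and breaking bonds stand at 52% of their change in bond order, and the analysis assigns a synchronicity of 0.95 at the transition state. Regarding the place of the saddle point on the path, the blind forecast that the transition state would be central holds: the saddle point is central.

There remains the energy, and a convention is needed for it: what follows is electronic energy at ωB97M-V/def2-TZVP on geometries from B3LYP-D3(BJ)/def2-SVP in the gas phase wherever nothing else is named, with each barrier counted from the minimum at the reactant end of the path. The two ends of the path are separated by a reaction energy in electronic energy between the minima at the two ends of the path at ωB97M-V/def2-TZVP//B3LYP-D3(BJ)/def2-SVP in the gas phase that comes to 7.1 kcal/mol. The climb to the saddle point comes out as a barrier of 58.4 kcal/mol in electronic energy above the minimum at the reactant end of the path at ωB97M-V/def2-TZVP//B3LYP-D3(BJ)/def2-SVP in the gas phase. The blind forecast of 38.0 kcal/mol for the barrier in electronic energy above the minimum at the reactant end of the path at ωB97M-V/def2-TZVP//B3LYP-D3(BJ)/def2-SVP in the gas phase came out 20.4 kcal/mol too low.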